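`C[B:6](C)[O:4][CH:7]=[CH2:3].COC(=O)OC[CH:1]=[O:2]>>COC(=O)OC[C@H:1]([CH2:3][CH:7]=[O:4])[O:2][B:6](C)C`

`C[B:6](C)[O:4][CH:7]=[CH2:3].c1cc(C[CH:1]=[O:2])co1>>C[B:6](C)[O:2][C@H:1](Cc1ccoc1)[CH2:3][CH:7]=[O:4]`

The pair shown is made of two reactions of a single class: each time, from left to right as drawn, an aldol addition of a boron enolate to an aldehyde over a ring of six in which boron passes from the enolate's oxygen to the aldehyde's.

The same boron enolate stands on the left-hand side of both reactions. Its terminal methylene carbon, C3, is double-bonded to C7, C7 carries O4, and O4 is bonded to B6, a boron that also bears two methyl groups. Beside the enolate stands an aldehyde, with C1 double-bonded to O2. The right-hand side of each reaction is a single molecule. The new bonds on that side are C3-C1 and B6-O2, and O4-B6 is gone. C7-O4 rises to a double bond, which gives an aldehyde end at C7. C3-C7 drops to a single bond, and so does O2-C1. The aldehyde carbon C1 of the left-hand side is now an open-chain carbon bearing O2 and C3.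

The group that changes hangs on the methylene carbon attached to C1. In the methoxycarbonyloxy member, that methylene bears the methoxycarbonyloxy group through one of the group's oxygens. In the 3-furyl member, it bears a furan ring through a ring carbon. On both sides of each reaction, that one methylene carbon stands between the group and C1.

Only the level changes; the reaction energies stay electronic and in the gas phase; at neither level is a structure relaxed again: reactants and products stand as optimised at B3LYP-D3(BJ)/def2-SVP; one definition serves both members: right-hand side less left-hand side, taken between the separate, relaxed molecules of the two sides; two reaction energies within 1.0 kcal/mol of each other are too close to call; otherwise the more negative one is named as the lower.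

At B3LYP/def2-SVP the methoxycarbonyloxy member shows a reaction energy of -24.7 kcal/mol, the 3-furyl member one of -22.2 kcal/mol; the difference comes to 2.5 kcal/mol, and the lower value belongs to the methoxycarbonyloxy member.

The methoxycarbonyloxy member's reaction energy at B3LYP-D3(BJ)/def2-SVP amounts to -32.3 kcal/mol, the 3-furyl member's to -30.5 kcal/mol, so that the methoxycarbonyloxy member lies 1.8 kcal/mol lower.

The difference, the 3-furyl member's reaction energy less the methoxycarbonyloxy member's, is itself a reaction energy: that of a formal exchange, the 3-furyl member's reaction run forwards and the methoxycarbonyloxy member's run backwards.

On going from B3LYP/def2-SVP to B3LYP-D3(BJ)/def2-SVP the reaction energy of the methoxycarbonyloxy member shifts by -7.6 kcal/mol, the one of the 3-furyl member by -8.3 kcal/mol; the difference reads +2.5 kcal/mol at B3LYP/def2-SVP and +1.8 kcal/mol at B3LYP-D3(BJ)/def2-SVP and so changes by 0.7 kcal/mol.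

In this class, where 43 pairs of 38 reactions are counted, the median sizes are 4.1 kcal/mol for the shift of a reaction energy and 0.7 kcal/mol for the change of a difference; in eight pairs out of ten the change stays at 1.6 kcal/mol or less; a lower member can be named at B3LYP/def2-SVP in 34 pairs: at B3LYP-D3(BJ)/def2-SVP the same member is lower in 29, the other in none, and the call is too close in 5; the pairs counted for the class include this pair.

If a pair is a new one of this class, carry the difference at B3LYP/def2-SVP over unchanged; eight times out of ten the difference at B3LYP-D3(BJ)/def2-SVP lies within 1.6 kcal/mol of that; in 29 of the 34 ranked pairs the lower member stays the same; a difference changes by 0.7 kcal/mol in the median, a reaction energy on its own shifts by 4.1 kcal/mol: at least twice as much; the counts compare one setting with the other and give no verdict on either level.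

For this pair the rule is off by 0.7 kcal/mol, a miss within the 1.6 kcal/mol that covers eight pairs in ten; the methoxycarbonyloxy member stays the lower member, at B3LYP/def2-SVP and at B3LYP-D3(BJ)/def2-SVP.

How often such an estimate holds was counted on some computed cases of the class; for further cases it may hold less often.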